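The reactant `C=[C:9]([CH3:5])[C:6](C)(C)[N:7]=O` carries its nitroso group on a quaternary carbon, C6, which also bears two methyl groups and is bonded to the vinylic carbon C9. C9 in turn holds a terminal methylene group and the methyl carbon C5. The products are `C=[C:9]=[C:6](C)C` and `O=[N:7][CH3:5]`. Read off the drawings, C5-N7 forms, C5-C9 breaks, C6-N7 breaks, and C6-C9 rises to a double bond. The four reacting atoms C5, C9, C6 and N7 make up a ring of four atoms at the transition state.

The forecaster reasoned that a saturated carbon bridging two centres at once is an unfavourable arrangement. It reasoned further that the methyl group must leave a strong bond to an unsaturated carbon, and that the products should lie above the reactant in energy. The barrier was therefore expected to be very high. The forecaster pictured the migrating methyl group as distant from both partners at the saddle point, so both of its contacts should be stretched to the same length. The forecaster argued that the bond from the methyl group to the vinylic carbon would have to be substantially broken before the nitrogen could engage. It concluded that this breaking bond would be further along than the new bond to nitrogen.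

The RGD1 data set reports no path followed from this saddle point at a DFT level; it assigned the saddle point to this reaction with a trained classifier. The saddle point and the energies are the set's: electronic energies at B3LYP-D3/TZVP in the gas phase, each side as the set optimised it, each molecule on its own. Ours, at B3LYP-D3(BJ)/def2-SVP on the set's geometries, are the bond orders (Wiberg, IAO basis) and the IAO charges.

The optimised saddle point has C5-N7 at 2.01 Å and C5-C9 at 2.24 Å and C6-N7 at 1.79 Å at the transition state. For the new bond, the forecast of 2.15 Å for C5-N7 was 0.14 Å too long, which counts as a hit. The forecast of 2.15 Å for C5-C9 was 0.09 Å too short, which counts as a hit.

How far has each bond come in this one structure? The bond orders say that C5-C9 has made 67% of its change in bond order, that C5-N7 has made 47% of its change in bond order, and that C6-N7 has made 36% of its change in bond order. Of the two breaking bonds, at the transition state, C5-C9 is further along than C6-N7, because the bond order of C5-C9 at the transition state, 0.34, is smaller than that of C6-N7, 0.59. The comparison between the methyl group's two contacts is another matter: the blind forecast that C5-C9 would be further along than C5-N7 at the transition state has the numbers leaning in its favour, as they put C5-C9 ahead, though not by enough on every measure for a firm call. The bond that becomes part of the allene shows a bond order of 1.21 for C6-C9 at the transition state. As to where the saddle point stands between the two sides, the three forming and breaking bonds have made 50% of their change in bond order on average, and the transition state is central.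

The energies come next. The calculation gives a 72.5 kcal/mol barrier above the reactant. On this quantity, the blind forecast of 95.0 kcal/mol for the barrier was 22.5 kcal/mol too high. Comparing the two sides yields a 31.6 kcal/mol reaction energy. The way back from the allene and the nitroso compound faces a 41.0 kcal/mol reverse barrier above the separate products.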